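At the reactant end of the path the molecule is a closed ring, and the step can be read from its connections. The reaction as drawn is `C[C:3]1(C)[CH:7]=[CH:8][C:2](C(F)(F)F)=[CH:5][S:4]1>>C[C:3](C)=[CH:7]/[CH:8]=[C:2](/C(F)(F)F)[CH:5]=[S:4]`. The step drawn here, read from left to right, is a six-electron ring opening of a 2H-thiopyran, in which the bond from sulfur to the saturated ring carbon breaks, to an open-chain thiocarbonyl compound with a cis middle double bond. The ring holds six atoms: S4, C3, C7, C8, C2 and C5. C3 is the saturated ring carbon; it carries two methyl groups and is bonded to S4 and C7. C2 carries the trifluoromethyl group and is bonded to C8 and C5. C5 is the ring carbon bonded to S4. Two ring bonds are drawn double, C7-C8 and C2-C5, and the single bond C8-C2 lies between them. Sulfur has two single bonds in the ring, S4-C3 and S4-C5.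

On the right of the arrow stands an open chain with S4 at one terminus and C3, still bearing its two methyl groups, at the other. The trifluoromethyl group stays on C2. One bond breaks: S4-C3. No bond forms in the drawing. S4-C5 rises to a double bond. C3-C7 rises to a double bond. C8-C2 rises to a double bond. C7-C8 drops to a single bond. C2-C5 drops to a single bond.

What the drawing leaves open is the place of these changes on the path and their cost. What follows is electronic energy at B3LYP-D3(BJ)/def2-SVP in the gas phase, with each barrier counted from the minimum at the reactant end of the path, wherever nothing else is named. For the bonds, by bond order is meant the Wiberg bond order in the IAO basis. The path runs in one stage.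

The bond to follow is S4-C3, between the sulfur and the carbon with the two methyl groups. At what place on the path has this bond gone through the midpoint of its change? S4-C3 is half changed at 51% of the stretch of the path in which the bonds change. In the calculation, the atoms to read are again S4 and C3: at 50% of the stretch of the path in which the bonds change, the electronic energy at B3LYP-D3(BJ)/def2-SVP in the gas phase is 22.1 kcal/mol above the minimum at the reactant end of the path, with S4-C3 at 2.49 Å (bond order 0.50).

Where does the transition state lie? 74% of the stretch of the path in which the bonds change lies before the transition state. How far has the breaking bond come there? At the transition state the breaking bond stands at 79% of its change in bond order; under 40% counts as early and over 60% as late, so it is late; the per cent of the stretch measures something else, the place on the way. How high is that transition state? The climb comes out as a 24.1 kcal/mol barrier at B3LYP-D3(BJ)/def2-SVP in the gas phase, in electronic energy, above the minimum at the reactant end of the path. Beside it stands a 32.3 kcal/mol barrier at ωB97M-V/def2-TZVP//B3LYP-D3(BJ)/def2-SVP in the gas phase, in electronic energy, above the minimum at the reactant end of the path.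

Then the bond to read is once more S4-C3: at 98% of the stretch of the path in which the bonds change, the electronic energy at B3LYP-D3(BJ)/def2-SVP in the gas phase is 23.2 kcal/mol above the minimum at the reactant end of the path, with S4-C3 at 2.94 Å (bond order 0.09). At 98% of that stretch the path is not yet at its end: the energy there lies 2.9 kcal/mol above the minimum at the product end of the path. The step carries a reaction energy of 20.3 kcal/mol at B3LYP-D3(BJ)/def2-SVP in the gas phase, in electronic energy, between the minima at the two ends of the path.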